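`OC/[C:1](O)=[CH:8]/[NH2:3]`

Let us put the bonds on the board. C1-H8 forms and C8-H8 breaks, and that is the whole of what is made and unmade as drawn. We start from `OC/[C:1](O)=[CH:8]/[NH2:3]` and we end at `OC[CH:1](O)[C-:8]=[NH2+:3]`.

Read the reactant. C1 carries a hydroxyl group and the hydroxymethyl arm, and it is joined to C8 by a double bond. C8 carries H8 and the amino nitrogen N3. In the product the former H8 sits on C1, which now has four single bonds. C1-C8 drops to a single bond. N3-C8 rises to a double bond. The drawing puts a formal negative charge on C8 and a formal positive charge on N3, and C8 is left with two neighbours only.

The hydrogen moves from one carbon to the carbon next door. At the saddle point the reacting atoms C1, C8 and H8 form a ring of three atoms.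

The saddle point and the minima on both sides of it were optimised at B3LYP-D3(BJ)/def2-SVP, and every other level we look at is a single point on those geometries. Two questions stand on the board. How high is the climb for this shift of H8? And how does that number move when we keep the geometries and change the level?

We need a convention before we write any energy: what follows is electronic energy at B3LYP-D3(BJ)/def2-SVP in the gas phase wherever nothing else is named, with each barrier counted from the minimum at the reactant end of the path.

We take the geometry's own level to open, and the hydrogen shift comes with a 54.9 kcal/mol barrier in electronic energy above the minimum at the reactant end of the path at B3LYP-D3(BJ)/def2-SVP in the gas phase. The next level on the same geometries yields a 55.3 kcal/mol barrier in electronic energy above the minimum at the reactant end of the path at M06-2X/def2-TZVP//B3LYP-D3(BJ)/def2-SVP in the gas phase. At the third level we find a 53.7 kcal/mol barrier in electronic energy above the minimum at the reactant end of the path at ωB97M-V/def2-TZVP//B3LYP-D3(BJ)/def2-SVP in the gas phase.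

Now the other end of the path, where the hydrogen has arrived on C1. For the geometry's own level we write down a reaction energy in electronic energy between the minima at the two ends of the path at B3LYP-D3(BJ)/def2-SVP in the gas phase that comes to 32.3 kcal/mol. Beside it goes a reaction energy in electronic energy between the minima at the two ends of the path at M06-2X/def2-TZVP//B3LYP-D3(BJ)/def2-SVP in the gas phase that comes to 31.6 kcal/mol. Then comes a reaction energy in electronic energy between the minima at the two ends of the path at ωB97M-V/def2-TZVP//B3LYP-D3(BJ)/def2-SVP in the gas phase that comes to 29.7 kcal/mol.

What remains is the shift of the barrier against the geometry's own level, in the same order of levels. In electronic energy in the gas phase, the change from B3LYP-D3(BJ)/def2-SVP to M06-2X/def2-TZVP//B3LYP-D3(BJ)/def2-SVP moves the barrier, counted from the minimum at the reactant end of the path, by 0.3 kcal/mol, which counts as about the same. In electronic energy in the gas phase, the change from B3LYP-D3(BJ)/def2-SVP to ωB97M-V/def2-TZVP//B3LYP-D3(BJ)/def2-SVP lowers the barrier, counted from the minimum at the reactant end of the path, by 1.2 kcal/mol.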